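`CCC(=O)C[CH2:9][C:4](C)(C)[Se@@:2](C)=[O:7]`

Notes for later, one step only. Start with the drawing. C4 is bonded to two methyl groups, to the selenium Se2 and to its neighbour C9. Se2 has a methyl group of its own and the oxygen O7, drawn double-bonded. C9 is a methylene carbon with H9 as one of its two hydrogens, and from C9 the chain runs through another methylene to a ketone carbonyl, which ends in an ethyl group. So O7 and H9 start on different atoms, with Se2, C4 and C9 between them in the chain of bonds.

Here is the step as drawn: `CCC(=O)C[CH2:9][C:4](C)(C)[Se@@:2](C)=[O:7]>>CCC(=O)C[CH:9]=[C:4](C)C.C[Se:2][OH:7]`.

Reading across the arrow, H9-O7 forms, H9-C9 breaks and C4-Se2 breaks, while C9-C4 rises to a double bond and Se2-O7 drops to a single bond. One product keeps the ketone and gains the new double bond, `CCC(=O)C[CH:9]=[C:4](C)C`, and the other takes the selenium, its methyl group, O7 and H9, `C[Se]O`.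

As drawn, from left to right, this step is a selenoxide syn elimination.

The saddle point and the minima on both sides were optimised at B3LYP-D3(BJ)/def2-SVP, and each other level here is a single point on those geometries. Open questions for this saddle point: how high is the barrier at the geometry's own level, what does each other level give, and how large is the shift each time? And what is the reaction energy at each level, and which sign does it carry?

The level is B3LYP-D3(BJ)/def2-SVP in the gas phase, the energies are given in electronic energy and a barrier is counted from the reactant at its lowest located minimum, unless something else is named. The step has an 18.6 kcal/mol barrier in electronic energy above the reactant at its lowest located minimum at B3LYP-D3(BJ)/def2-SVP in the gas phase. For the products against the reactant, the calculation has a reaction energy of 3.4 kcal/mol in electronic energy between the separate, relaxed molecules of the two sides at B3LYP-D3(BJ)/def2-SVP in the gas phase.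

Keep the basis set for the moment. Next comes a 15.8 kcal/mol barrier in electronic energy above the reactant at its lowest located minimum at B3LYP/def2-SVP//B3LYP-D3(BJ)/def2-SVP in the gas phase. Beside that barrier stands a reaction energy of -8.6 kcal/mol in electronic energy between the separate, relaxed molecules of the two sides at B3LYP/def2-SVP//B3LYP-D3(BJ)/def2-SVP in the gas phase. Set against B3LYP-D3(BJ)/def2-SVP, B3LYP/def2-SVP//B3LYP-D3(BJ)/def2-SVP lowers the barrier, counted from the reactant at its lowest located minimum, by 2.8 kcal/mol; both barriers are in electronic energy in the gas phase.

Now a new basis set on the geometry's own functional. Here the step shows an 18.5 kcal/mol barrier in electronic energy above the reactant at its lowest located minimum at B3LYP-D3(BJ)/def2-TZVP//B3LYP-D3(BJ)/def2-SVP in the gas phase. The two sides of the arrow are then separated by a reaction energy of 0.3 kcal/mol in electronic energy between the separate, relaxed molecules of the two sides at B3LYP-D3(BJ)/def2-TZVP//B3LYP-D3(BJ)/def2-SVP in the gas phase. Set against B3LYP-D3(BJ)/def2-SVP, B3LYP-D3(BJ)/def2-TZVP//B3LYP-D3(BJ)/def2-SVP moves the barrier, counted from the reactant at its lowest located minimum, by 0.1 kcal/mol: the two values count as about the same; both barriers are in electronic energy in the gas phase.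

Last, another functional on that same basis set. This one brings a 24.3 kcal/mol barrier in electronic energy above the reactant at its lowest located minimum at M06-2X/def2-TZVP//B3LYP-D3(BJ)/def2-SVP in the gas phase. For the whole step there is a reaction energy of 0.0 kcal/mol in electronic energy between the separate, relaxed molecules of the two sides at M06-2X/def2-TZVP//B3LYP-D3(BJ)/def2-SVP in the gas phase. Set against B3LYP-D3(BJ)/def2-SVP, M06-2X/def2-TZVP//B3LYP-D3(BJ)/def2-SVP raises the barrier, counted from the reactant at its lowest located minimum, by 5.7 kcal/mol; both barriers are in electronic energy in the gas phase.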